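The ring of reacting atoms at the saddle point of `Br[C:7]([CH:2]=[CH2:4])=[CH2:1].CC/[CH:9]=[N:6]/C>>CC[C@H:9]1[CH2:1][C:7](Br)=[CH:2][CH2:4][N:6]1C` has six members: C1, C7, C2, C4, N6 and C9. The step drawn here, read from left to right, is a hetero-Diels-Alder reaction of a diene with a heterodienophile. C1, C7, C2 and C4 are the four carbons of the diene `[CH2:4]=[CH:2][C:7](=[CH2:1])Br`, with bromine on C7. C9 and N6 are the carbon and the nitrogen of the double bond in `CC/[CH:9]=[N:6]/C`, which carries an ethyl group on C9 and a methyl group on N6. Two bonds form, C1-C9 and C4-N6, and they close the ring of the product `CC[C@H:9]1[CH2:1][C:7](Br)=[CH:2][CH2:4][N:6]1C`. C1-C7, C2-C4 and C9-N6 each drop to a single bond, while C7-C2 rises to a double bond.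

The calculation describes this saddle point as an endo transition state, with the ethyl group as the reference group. It and the minima on both sides were optimised at B3LYP-D3(BJ)/def2-SVP, and each of the other levels discussed here is a single point on those geometries. The drawn structures name the bonds that change, but they give no height for the saddle point. How high is the barrier at the geometry's own level? What do the other levels give on the same structures, and how far does each value stand from the first? The discussion concerns this one saddle point and ranks none of the levels.

For what comes next, energies are given in electronic energy at B3LYP-D3(BJ)/def2-SVP in the gas phase and a barrier is counted from the separated molecules, unless something else is named. The starting value for the step is a barrier of 19.4 kcal/mol above the separated molecules, in electronic energy at B3LYP-D3(BJ)/def2-SVP in the gas phase. The opening single point comes out with a barrier of 21.0 kcal/mol above the separated molecules, in electronic energy at M06-2X/6-31G(d)//B3LYP-D3(BJ)/def2-SVP in the gas phase. The next one brings a barrier of 20.0 kcal/mol above the separated molecules, in electronic energy at PBE0-D3(BJ)/def2-TZVP//B3LYP-D3(BJ)/def2-SVP in the gas phase. The remaining one yields a barrier of 26.0 kcal/mol above the separated molecules, in electronic energy at ωB97X-D/def2-TZVP//B3LYP-D3(BJ)/def2-SVP in the gas phase.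

What of the two ends of the path? The calculation assigns the step a -34.2 kcal/mol reaction energy between the separate, relaxed molecules of the two sides, in electronic energy at B3LYP-D3(BJ)/def2-SVP in the gas phase. The single points, taken in the same order, come to a -39.5 kcal/mol reaction energy between the separate, relaxed molecules of the two sides, in electronic energy at M06-2X/6-31G(d)//B3LYP-D3(BJ)/def2-SVP in the gas phase, and then a -37.0 kcal/mol reaction energy between the separate, relaxed molecules of the two sides, in electronic energy at PBE0-D3(BJ)/def2-TZVP//B3LYP-D3(BJ)/def2-SVP in the gas phase. The series closes with a -34.3 kcal/mol reaction energy between the separate, relaxed molecules of the two sides, in electronic energy at ωB97X-D/def2-TZVP//B3LYP-D3(BJ)/def2-SVP in the gas phase.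

How far, then, does each barrier stand from the starting value? Taking the opening single point, set against B3LYP-D3(BJ)/def2-SVP, M06-2X/6-31G(d)//B3LYP-D3(BJ)/def2-SVP raises the barrier, counted from the separated molecules, by 1.6 kcal/mol; both barriers are in electronic energy in the gas phase. For the next one, set against B3LYP-D3(BJ)/def2-SVP, PBE0-D3(BJ)/def2-TZVP//B3LYP-D3(BJ)/def2-SVP moves the barrier, counted from the separated molecules, by 0.6 kcal/mol: the two values count as about the same; both barriers are in electronic energy in the gas phase. For the remaining one, set against B3LYP-D3(BJ)/def2-SVP, ωB97X-D/def2-TZVP//B3LYP-D3(BJ)/def2-SVP raises the barrier, counted from the separated molecules, by 6.6 kcal/mol; both barriers are in electronic energy in the gas phase.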